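How high is the barrier of this step, and which of its several numbers deserves the name?

Begin with the drawing, where every reacting atom carries a label: `CC/[CH:1]=[N+:4](/C)[CH2-:2].C/[CH:7]=[CH:8]/C(F)(F)F>>CC[C@@H:1]1[N:4](C)[CH2:2][C@@H:7](C)[C@@H:8]1C(F)(F)F`. On the first partner, C1 bears an ethyl group and a hydrogen, N4 bears a methyl group and a formal positive charge, and C2 is a methylene end with a formal negative charge. On the second partner, C7 bears a methyl group and C8 bears a trifluoromethyl group, and the two carbons are joined by a double bond drawn trans. As drawn, from left to right, this step is a 1,3-dipolar cycloaddition of an azomethine ylide to an alkene. Two bonds form, C1-C8 and C2-C7, and a five-membered ring closes through N4. C1-N4 and C8-C7 each drop to a single bond.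

What might one make of this from the structures alone? The forecaster reasoned that a dipole carrying only alkyl groups would be high in energy and very reactive toward electron-poor partners. It expected the trifluoromethyl group to lower the alkene's empty orbital, and it judged the alkene moderately activated. The forecaster inferred the height of the barrier from that pairing. It expected the step to release energy, since two strong carbon-carbon sigma bonds and a saturated five-membered ring should form in place of two pi bonds.

Now to the energies themselves. To fix the convention, here the level is ωB97M-V/def2-TZVP//B3LYP-D3(BJ)/def2-SVP in the gas phase, energies are told in electronic energy and a barrier is measured from the separated molecules, save where something else is named. For the saddle point the calculation gives a 0.7 kcal/mol barrier in electronic energy above the separated molecules at ωB97M-V/def2-TZVP//B3LYP-D3(BJ)/def2-SVP in the gas phase. The blind forecast of 9.0 kcal/mol for the barrier in electronic energy above the separated molecules at ωB97M-V/def2-TZVP//B3LYP-D3(BJ)/def2-SVP in the gas phase was 8.3 kcal/mol too high. A second starting point yields a 4.7 kcal/mol barrier in electronic energy above the complex of the two partners at ωB97M-V/def2-TZVP//B3LYP-D3(BJ)/def2-SVP in the gas phase.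

The next numbers all describe the same saddle point, and the kind of energy is what changes. Zero-point energy is the vibrational energy that every molecule retains in its lowest quantum state. With this term included, the climb comes to a 2.9 kcal/mol barrier in electronic energy with zero-point energy above the separated molecules at ωB97M-V/def2-TZVP//B3LYP-D3(BJ)/def2-SVP in the gas phase. Thermal terms are next, and enthalpy brings a 2.1 kcal/mol barrier in enthalpy above the separated molecules at ωB97M-V/def2-TZVP//B3LYP-D3(BJ)/def2-SVP in the gas phase. Passing to free energy yields a 16.8 kcal/mol barrier in free energy (harmonic, 1 atm) above the separated molecules at ωB97M-V/def2-TZVP//B3LYP-D3(BJ)/def2-SVP in the gas phase. The treatment of low modes is the next choice, and it gives a 17.1 kcal/mol barrier in free energy (low modes after Grimme, 1 atm) above the separated molecules at ωB97M-V/def2-TZVP//B3LYP-D3(BJ)/def2-SVP in the gas phase. The standard state is the final choice, and the calculation arrives at a 14.9 kcal/mol barrier in free energy (harmonic, 1 M) above the separated molecules at ωB97M-V/def2-TZVP//B3LYP-D3(BJ)/def2-SVP in the gas phase. The companion figure for that state is a 15.2 kcal/mol barrier in free energy (low modes after Grimme, 1 M) above the separated molecules at ωB97M-V/def2-TZVP//B3LYP-D3(BJ)/def2-SVP in the gas phase.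

Where does the step lead? The path has a reaction energy of -65.2 kcal/mol in electronic energy between the minima at the two ends of the path at ωB97M-V/def2-TZVP//B3LYP-D3(BJ)/def2-SVP in the gas phase. A second level yields a reaction energy of -59.1 kcal/mol in electronic energy between the minima at the two ends of the path at B3LYP-D3(BJ)/def2-SVP in the gas phase. The free molecules show a reaction energy of -70.9 kcal/mol in electronic energy between the separate, relaxed molecules of the two sides at ωB97M-V/def2-TZVP//B3LYP-D3(BJ)/def2-SVP in the gas phase. The blind forecast of -58.0 kcal/mol for the reaction energy in electronic energy between the separate, relaxed molecules of the two sides at ωB97M-V/def2-TZVP//B3LYP-D3(BJ)/def2-SVP in the gas phase was 12.9 kcal/mol too high.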